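`C[C:9]#[N+:6][S-:8].C1C[C:1](=[O:3])C1`

A methyl group sits on C9 of the nitrile sulfide `CC#[N+][S-]`, and two ring methylene groups flank the carbonyl carbon C1 of cyclobutanone, `O=C1CCC1`. The reaction as drawn is `C[C:9]#[N+:6][S-:8].C1C[C:1](=[O:3])C1>>C[C:9]1=[N:6][S:8][O:3][C:1]12CCC2`. The step drawn here, read from left to right, is a 1,3-dipolar cycloaddition of a nitrile sulfide to a carbonyl group. This way round is one of two ways in which these two partners could add; calculation alone does not settle which way such partners take in an experiment. The nitrile sulfide is a chain of three atoms: C9 is triply bonded to N6, which carries a positive charge, and N6 is bonded to S8, which carries a negative charge. In cyclobutanone, C1 and O3 share the double bond of the carbonyl group. Two bonds form: C9-C1 joins the carbon of the chain to the carbonyl carbon, and S8-O3 joins its sulfur to the carbonyl oxygen. C1-O3 drops to a single bond. C9-N6 is drawn triple on the left and double on the right, and the product carries no formal charges. The new ring has five atoms, and C1 stands in this ring and in the four-membered ring. Barriers are told in electronic energy, at B3LYP-D3(BJ)/def2-SVP; the geometries are those optimised in the gas phase, and a solvent model enters by single-point energies on them; each barrier stands above the separated molecules. This step's barrier stands at 17.5 kcal/mol in the gas phase and at 19.9 kcal/mol in a conductor-like polarizable continuum model of toluene: a change of +2.4 kcal/mol. In the class as counted, 52 steps, the barrier shifts by a median of +1.9 kcal/mol, in eight of ten steps by +1.2 kcal/mol to +2.7 kcal/mol; this step is not one of the counted; it lies within that span; most steps that come with a remark of their own, like the one given above, were kept out of such counts. When a further step of the class is taken up, the class's rule gives that step's barrier in the conductor-like model of toluene as the one in the gas phase plus 1.9 kcal/mol, plus or minus 0.8 kcal/mol, the span's greatest distance from the median; the margin is as wide as the shift scatters in the class and says nothing of a model's accuracy. Taking this step as the case, 17.5 kcal/mol plus 1.9 kcal/mol is 19.4 kcal/mol; in the conductor-like model of toluene the calculation finds 19.9 kcal/mol; the two lie 0.5 kcal/mol apart, inside the margin; with nothing added the gap would be 2.4 kcal/mol.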